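`c1csc([C:5]#[N+:7][O-:8])c1.Cl[CH:4]=[CH2:3]`

Student: If I take one saddle point to other levels of theory, how far does its barrier differ from level to level?

Tutor: Let us take one case, and start from the ring of five atoms in which the bonds change at the saddle point: C5, N7 and O8 from one molecule, C3 and C4 from the other. The step as drawn is `c1csc([C:5]#[N+:7][O-:8])c1.Cl[CH:4]=[CH2:3]>>Cl[C@H:4]1[O:8][N:7]=[C:5](c2cccs2)[CH2:3]1`. As drawn, from left to right, this step is a 1,3-dipolar cycloaddition of a nitrile oxide to an alkene.

Read the two molecules atom by atom. In `[O-:8][N+:7]#[C:5]c1cccs1`, C5 bears the thiophene ring and is bonded to N7, and N7 is bonded to O8; N7 carries a formal positive charge and O8 a formal negative one. In `[CH2:3]=[CH:4]Cl`, C4 bears the chlorine and C3 is the methylene end of the double bond. Two bonds form: C5-C3 closes one side of the ring and O8-C4 closes the other. C3-C4 drops to a single bond, and C5-N7 drops from a triple to a double bond. In the product, C4 keeps its chlorine and C5 keeps the thiophene ring.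

The drawing ends there, and the questions begin. How high is the saddle point on the way from the two molecules to the product? How far does that height differ from one level to the next? And what of the energy of the whole step?

The saddle point and the minima on both sides were optimised at B3LYP-D3(BJ)/def2-SVP. Every other level below is a single point on those structures. Here the level is B3LYP-D3(BJ)/def2-SVP in the gas phase, energies are told in electronic energy and a barrier is measured from the separated molecules, save where something else is named.

Take the shifts before the barriers, and take the levels by name: the two that share a functional come together, then the remaining two. From B3LYP-D3(BJ)/def2-SVP to M06-2X/6-31G(d)//B3LYP-D3(BJ)/def2-SVP the barrier, counted from the separated molecules, rises by 3.4 kcal/mol; both barriers are in electronic energy in the gas phase. Keep that functional and change the basis set: from B3LYP-D3(BJ)/def2-SVP to M06-2X/def2-TZVP//B3LYP-D3(BJ)/def2-SVP the barrier, counted from the separated molecules, rises by 7.0 kcal/mol; both barriers are in electronic energy in the gas phase. Turning to another functional, from B3LYP-D3(BJ)/def2-SVP to PBE0-D3(BJ)/def2-TZVP//B3LYP-D3(BJ)/def2-SVP the barrier, counted from the separated molecules, rises by 1.6 kcal/mol; both barriers are in electronic energy in the gas phase. For the remaining level, from B3LYP-D3(BJ)/def2-SVP to ωB97X-D/6-311+G(d,p)//B3LYP-D3(BJ)/def2-SVP the barrier, counted from the separated molecules, rises by 4.8 kcal/mol; both barriers are in electronic energy in the gas phase.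

Those are the shifts. What are the barriers themselves, in the same order of levels? One set of structures, the saddle point and the minima on both sides as optimised at B3LYP-D3(BJ)/def2-SVP, gives a barrier in electronic energy above the separated molecules in the gas phase of 9.7 kcal/mol at B3LYP-D3(BJ)/def2-SVP, 13.1 kcal/mol at M06-2X/6-31G(d), 16.7 kcal/mol at M06-2X/def2-TZVP, 11.3 kcal/mol at PBE0-D3(BJ)/def2-TZVP and 14.5 kcal/mol at ωB97X-D/6-311+G(d,p).

Now the energy of the whole step, from the two molecules to the product, in that same order. The series opens with a reaction energy of -46.7 kcal/mol in electronic energy between the separate, relaxed molecules of the two sides at B3LYP-D3(BJ)/def2-SVP in the gas phase. Next stands a reaction energy of -57.0 kcal/mol in electronic energy between the separate, relaxed molecules of the two sides at M06-2X/6-31G(d)//B3LYP-D3(BJ)/def2-SVP in the gas phase. With the other basis set comes a reaction energy of -49.9 kcal/mol in electronic energy between the separate, relaxed molecules of the two sides at M06-2X/def2-TZVP//B3LYP-D3(BJ)/def2-SVP in the gas phase. Another functional brings a reaction energy of -51.2 kcal/mol in electronic energy between the separate, relaxed molecules of the two sides at PBE0-D3(BJ)/def2-TZVP//B3LYP-D3(BJ)/def2-SVP in the gas phase. The series closes with a reaction energy of -51.0 kcal/mol in electronic energy between the separate, relaxed molecules of the two sides at ωB97X-D/6-311+G(d,p)//B3LYP-D3(BJ)/def2-SVP in the gas phase.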